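`FC(F)(F)[C:1]#[N+:9][O-:4].O=C1C=C(Br)C(=O)[CH:6]=[CH:3]1`

Two bonds have to be made, C1-C6 and O4-C3, and none has to be cut outright: in the same step C1-N9 drops from a triple to a double bond and C6-C3 drops to a single bond. N9 and O4 stay joined, with a single line between them in both drawings. The whole change reads `FC(F)(F)[C:1]#[N+:9][O-:4].O=C1C=C(Br)C(=O)[CH:6]=[CH:3]1>>O=C1C=C(Br)C(=O)[C@H:6]2[C:1](C(F)(F)F)=[N:9][O:4][C@@H:3]12`.

Take the two molecules one at a time. One is trifluoroacetonitrile oxide, `FC(F)(F)[C:1]#[N+:9][O-:4]`. Its reacting part is a chain of three atoms: C1 at one end, N9 in the middle with a formal positive charge, and O4 at the other end with a formal negative charge. C1 carries the trifluoromethyl group, the one substituent on this molecule.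

The other is a para-quinone with one bromine on it, `O=C1C=C(Br)C(=O)[CH:6]=[CH:3]1`. Its six-membered ring holds two carbonyl groups and two ring double bonds. One double bond has bromine on one carbon and hydrogen on the other, and neither carbon takes part in the bond changes. The second double bond joins C6 and C3, and each of these carbons bears one hydrogen and sits directly on a carbonyl carbon. The bromine tells the two apart: the carbonyl beside C6 is also bonded to the carbon bearing bromine, while the carbonyl beside C3 is bonded to the ring carbon bearing hydrogen.

The product is `O=C1C=C(Br)C(=O)[C@H:6]2[C:1](C(F)(F)F)=[N:9][O:4][C@@H:3]12`, an isoxazoline fused to the six-membered ring through C6 and C3. The new five-membered ring runs C6, C1, N9, O4, C3. The trifluoromethyl group stays on C1, now an atom of that ring, and C6 and C3 each keep their hydrogen. Both carbonyl groups and the bromine-bearing double bond stay as drawn.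

54 reactions that we have computed ourselves make up a card of this reaction's class: each, as drawn, a 1,3-dipolar cycloaddition of a nitrile oxide to an alkene, each with a path that joins its two ends; all of them pair a nitrile oxide with a doubly activated cyclic alkene; of this reaction the same holds, and the card was counted without it. The level is ωB97M-V/def2-TZVP//B3LYP-D3(BJ)/def2-SVP in the gas phase, the energies are electronic, and a barrier counts from the separated molecules. The card's median barrier, 7.4 kcal/mol, serves as the estimate for this reaction; eight of ten of the card's barriers lie between 5.1 kcal/mol and 12.6 kcal/mol. The card's test on itself: each member is left out in turn and given the median of the others; the mean absolute error is 2.3 kcal/mol, and 56% of the estimates lie within two kcal/mol. Computed for this reaction itself, the barrier is 10.4 kcal/mol. That lies inside the span of the card's middle eight tenths. The estimate missed by 3.0 kcal/mol, too low; that is larger than the card's mean error of 2.3 kcal/mol. At the saddle point, for C1-C6 the card's middle eight tenths run from 2.11 Å to 2.24 Å; the median of all, 2.16 Å, is the estimate; the calculated length, 2.16 Å, lies 0.00 Å from it; for O4-C3 the card's middle eight tenths run from 2.20 Å to 2.38 Å; the median of all, 2.29 Å, is the estimate; the calculated length, 2.36 Å, lies 0.07 Å from it. Which of the two forming bonds is the longer, the estimate has right: O4-C3. The saddle point is early, judged by how far the bond changes have come.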